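`COC(=O)C[N+:7](=[CH2:8])[O-:2].C[C:5]([N+](=O)[O-])=[CH2:6]`

Two bonds have to be made: C8-C5 forms between the methylene carbon of `COC(=O)C[N+:7](=[CH2:8])[O-:2]` and the substituted alkene carbon of `C[C:5]([N+](=O)[O-])=[CH2:6]`, and O2-C6 forms between the oxide oxygen and the methylene end of the alkene. As drawn, C8-N7 drops to a single bond and C5-C6 drops to a single bond. The result is `COC(=O)C[N:7]1[CH2:8][C@@:5](C)([N+](=O)[O-])[CH2:6][O:2]1`, a saturated five-membered ring in which N7 is linked to both O2 and C8. C5 carries a methyl group and a nitro group in the alkene and keeps both in the product, where it becomes a stereocentre. N7 carries the methylene group that leads to the methyl ester, and this side chain takes no part in the bond changes. At the transition state the reacting atoms O2, N7, C8, C5 and C6 form a ring of five atoms, and the arrangement treated here is the exo one.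

Three things are open. How high does the energy stand at the top of the path? Where in the course of the bond changes does that top lie? In how many stages do the bonds change?

Two conventions come before any number. Throughout, by bond order is meant the Wiberg bond order in the IAO basis, by charge the IAO charge. Likewise, energies are given in electronic energy at B3LYP-D3(BJ)/def2-SVP in the gas phase, unless something else is named, and a barrier is counted from the complex of the two partners.

The number of stages is taken up at once: along the path the bonds change in one stage. The place of the top is next, and the transition state lies at 47% of the stretch of the path in which the bonds change. Judged by how far the bond changes have come, the transition state is early.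

At that place the things to look at are the two gaps across which the partners are joining, each with its length and its bond order. In the computed path, 47% into the stretch of the path in which the bonds change, the electronic energy at B3LYP-D3(BJ)/def2-SVP in the gas phase stands at 11.9 kcal/mol above the complex of the two partners; C8-C5 is 2.22 Å long (bond order 0.35), O2-C6 is 1.94 Å long (0.46). The climb to this point is a barrier of 11.9 kcal/mol in electronic energy above the complex of the two partners at B3LYP-D3(BJ)/def2-SVP in the gas phase. A single-point energy on the same geometries yields a barrier of 15.6 kcal/mol in electronic energy above the complex of the two partners at ωB97M-V/def2-TZVP//B3LYP-D3(BJ)/def2-SVP in the gas phase.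

Each new bond also has a midpoint of its own change. For the carbon-carbon contact, C8-C5 is half changed at 59% of the stretch of the path in which the bonds change. For the oxygen-carbon contact, O2-C6 is half changed at 50% of that stretch.

What remains is the product end of the stretch. There the question is how long the two new ring bonds are, what their bond orders have become, and where the energy stands relative to the complex of the two partners. Close to the end of the computed path, 96% into the stretch of the path in which the bonds change, the electronic energy at B3LYP-D3(BJ)/def2-SVP in the gas phase stands at 15.7 kcal/mol below the complex of the two partners; C8-C5 is 1.62 Å long (bond order 0.91), O2-C6 is 1.47 Å long (0.92).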